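`C[Se][C@H]1C[C@@H:6]2[CH:9]=[N:2][C@@:8]1(c1ccccc1)[N:1]=[N:3]2`

Let us start with what stands on the board. C8 carries the phenyl group, is bonded to N1 and to the ring nitrogen N2, and has as its ring neighbour the carbon with the methylselanyl group. C6 carries one hydrogen and is bonded to N3, to C9 and to a methylene carbon. N1 and N3 form the azo bridge between C8 and C6, and C9 is double-bonded to N2. We write the step out in full: `C[Se][C@H]1C[C@@H:6]2[CH:9]=[N:2][C@@:8]1(c1ccccc1)[N:1]=[N:3]2>>C[Se][C@H]1C[CH:6]=[CH:9][N:2]=[C:8]1c1ccccc1.[N:3]#[N:1]`. The step drawn here, read from left to right, is a retro-Diels-Alder loss of dinitrogen from the bicyclic adduct of an azine and an alkene. On the drawing, C8-N1 and N3-C6 break, and N1 and N3 leave as dinitrogen. C6-C9 rises to a double bond, C8-N2 rises to a double bond, N1-N3 rises to a triple bond, and C9-N2 drops to a single bond.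

From these structures the forecaster expected the two breaking bonds to behave differently. The forecaster reasoned that electron deficiency developing at C8 would find support from the phenyl group and from the lone pair on N2. C6 should receive weaker help from C9 alone. So C8-N1 should stretch first, and N3-C6 should lag until the azo fragment had swung away. The forecaster pictured one transition state and two recognisable stages. The forecaster judged the transition state central, since the lengthening of C8-N1 should take it midway. The forecaster reasoned that the help at C8 should lower the barrier against an unsubstituted cage.

Now we walk the path from the reactant end. For the numbers we agree on our terms: what follows is electronic energy at B3LYP-D3(BJ)/def2-SVP in the gas phase wherever nothing else is named, with each barrier counted from the minimum at the reactant end of the path. We also need one more convention: the charges are IAO charges and the bond orders are of Wiberg's kind, in the IAO basis. We fix our eyes on C8-N1 and N3-C6. At 1% of the stretch of the path in which the bonds change the electronic energy at B3LYP-D3(BJ)/def2-SVP in the gas phase is 4.4 kcal/mol above the minimum at the reactant end of the path, with C8-N1 at 1.58 Å (bond order 0.85), N3-C6 at 1.54 Å (0.89).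

Where does the transition state lie? The transition state comes at 26% of the stretch of the path in which the bonds change. The blind forecast that the transition state would be central does not hold: judged by how far the bond changes have come, the transition state is early. The climb to that saddle point comes out as a barrier in electronic energy above the minimum at the reactant end of the path at B3LYP-D3(BJ)/def2-SVP in the gas phase that comes to 8.8 kcal/mol. Beside it we write a barrier in electronic energy above the minimum at the reactant end of the path at ωB97M-V/def2-TZVP//B3LYP-D3(BJ)/def2-SVP in the gas phase that comes to 12.0 kcal/mol. The blind forecast of 27.0 kcal/mol for the barrier in electronic energy above the minimum at the reactant end of the path at B3LYP-D3(BJ)/def2-SVP in the gas phase was 18.2 kcal/mol too high.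

Do C8-N1 and N3-C6 go one after the other? At the transition state, C8-N1 and N3-C6 are about equally far along. Across the stretch, C8-N1 reaches half of its change at 33% of the stretch of the path in which the bonds change, and N3-C6 reaches half of its change at 35% of that stretch. The blind forecast that C8-N1 would change before N3-C6 along the path does not hold: along the path C8-N1 and N3-C6 change together. As for the shape of the path, the forecast that the path would run in two stages does not hold: the path runs in one stage.

We go on down the board and return to C8-N1 and N3-C6. At 75% of the stretch of the path in which the bonds change the electronic energy at B3LYP-D3(BJ)/def2-SVP in the gas phase is 13.2 kcal/mol below the minimum at the reactant end of the path, with C8-N1 at 2.27 Å (bond order 0.11), N3-C6 at 2.30 Å (0.11). At 75% of that stretch the path is not yet at its end: the energy there lies 22.5 kcal/mol above the minimum at the product end of the path. The whole step comes to a reaction energy in electronic energy between the minima at the two ends of the path at B3LYP-D3(BJ)/def2-SVP in the gas phase that comes to -35.7 kcal/mol.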